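`O=c1o[cH:6][cH:3][cH:1][cH:4]1.O=C(C(F)(F)F)[CH:5]=[CH2:2]>>O=C1O[C@@H:6]2[CH:3]=[CH:1][C@H:4]1[C@@H:5](C(=O)C(F)(F)F)[CH2:2]2`

`O=c1o[cH:6][cH:3][cH:1][cH:4]1.C1CC1[CH:5]=[CH2:2]>>O=C1O[C@@H:6]2[CH:3]=[CH:1][C@H:4]1[C@@H:5](C1CC1)[CH2:2]2`

One class holds both reactions shown: taken from left to right as drawn, either one is a Diels-Alder reaction of a 2-pyrone with an alkene.

Common to both reactions is the pyrone on the left-hand side, a six-membered ring of five carbon atoms and one oxygen atom, with a carbonyl group on a carbon beside that oxygen. From the ring oxygen the ring runs through C6, C3, C1 and C4 to the carbonyl carbon. Its partner on the left-hand side is an alkene with the double bond C5-C2, in which C2 is a methylene end. The right-hand side of each reaction is one bicyclic molecule, in which C4 and C6 are joined by three bridges of two atoms each: C1 and C3; C5 and C2; the carbonyl carbon and the ring oxygen. In both reactions, two bonds appear on the right-hand side that the left-hand side does not have: C4-C5 forms, and C6-C2 forms. No pair of atoms bonded on the left-hand side is parted on the right-hand side. C5-C2 drops to a single bond. C4-C1 and C3-C6 drop to single bonds. C1-C3 rises to a double bond. The one group that is changed stands on C5: the trifluoroacetyl member carries a trifluoroacetyl group there, bonded through its carbonyl carbon, and the cyclopropyl member a cyclopropyl group, bonded through a ring carbon. On both sides of each reaction this group sits directly on C5, an atom whose bonds change. On the left-hand side, C5 is bonded to C2; on the right-hand side, C5 is bonded to both C2 and C4.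

A reaction energy is, for both members, the difference between the separate, relaxed molecules of the two sides, left-hand side subtracted from right-hand side; lower means further towards the negative; at 1.0 kcal/mol or less apart, two reaction energies are too close to call; only the level changes; the reaction energies stay electronic and in the gas phase; the structures of reactants and products were optimised once, at B3LYP-D3(BJ)/def2-SVP, and both levels use them. The trifluoroacetyl member has a reaction energy of -25.8 kcal/mol at B3LYP-D3(BJ)/def2-SVP, the cyclopropyl member one of -25.6 kcal/mol, 0.2 kcal/mol from each other: no lower member is named. The trifluoroacetyl member's reaction energy at B3LYP-D3(BJ)/def2-TZVP amounts to -17.9 kcal/mol, the cyclopropyl member's to -19.3 kcal/mol: the cyclopropyl member is lower in reaction energy by 1.4 kcal/mol. Subtracting the trifluoroacetyl member's reaction energy from the cyclopropyl member's gives the energy of a formal exchange: the cyclopropyl member's reaction forwards, the trifluoroacetyl member's backwards. The step from B3LYP-D3(BJ)/def2-SVP to B3LYP-D3(BJ)/def2-TZVP changes the reaction energy of the trifluoroacetyl member by +7.9 kcal/mol and that of the cyclopropyl member by +6.3 kcal/mol: the difference goes from +0.2 kcal/mol to -1.4 kcal/mol, a change of 1.6 kcal/mol. The count for this class covers 178 pairs built from 125 reactions: signs aside, the median is 6.5 kcal/mol for a reaction energy's shift and 0.4 kcal/mol for a difference's change, and 0.8 kcal/mol bounds the change in eight pairs out of ten; for the 124 pairs that can be ranked at B3LYP-D3(BJ)/def2-SVP, the ranking at B3LYP-D3(BJ)/def2-TZVP is the same in 114, reversed in none and too close to call in 10; the pairs counted for the class include this pair. For a pair of the class that was not counted, the difference at B3LYP-D3(BJ)/def2-SVP serves as the estimate at B3LYP-D3(BJ)/def2-TZVP, to within 0.8 kcal/mol eight times out of ten; of the 124 ranked pairs the ranking survives in 114; for a single reaction energy the median shift is 6.5 kcal/mol: at least twice a difference's 0.4 kcal/mol; agreement between the two settings is counted; the accuracy of either level is a separate matter. For this pair the rule is off by 1.6 kcal/mol, a miss outside the 0.8 kcal/mol that covers eight pairs in ten; and a ranking is possible at B3LYP-D3(BJ)/def2-TZVP (the cyclopropyl member lower) but not at B3LYP-D3(BJ)/def2-SVP.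

How often such an estimate holds was counted on some computed cases of the class; for further cases it may hold less often.

With the geometries unchanged, a better level, ωB97M-V/def2-TZVP, gives reaction energies of -29.8 kcal/mol for the trifluoroacetyl member and -30.7 kcal/mol for the cyclopropyl member.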